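`CCC[C:6]#[N+:3][S-:8].c1cc([CH:5]=[CH2:7])cs1`

Which bonds have to be made here? C6-C7 and S8-C5, as you can read from the reaction as drawn: `CCC[C:6]#[N+:3][S-:8].c1cc([CH:5]=[CH2:7])cs1>>CCC[C:6]1=[N:3][S:8][C@H:5](c2ccsc2)[CH2:7]1`. As drawn, from left to right, this step is a 1,3-dipolar cycloaddition of a nitrile sulfide to an alkene. Look at the left-hand molecule: a chain of three carbons sits on C6, C6 is triply bonded to N3, and N3 carries S8 at the end, with a formal plus on N3 and a formal minus on S8. The other molecule is a thiophene with a vinyl group on a beta carbon of the ring: C5 is the vinyl carbon bonded to the thiophene and bears one hydrogen, and C7 is the methylene end. And what is broken? No bond breaks outright: C6-N3 drops to a double bond, and C7-C5 drops to a single bond. The formal charges on N3 and S8 are gone in the product. You now have a five-membered ring of one nitrogen, one sulfur and three carbons. In the product, C5 is a stereocentre, drawn as one mirror form, with a hydrogen and the thiophene on it. All barriers rest on electronic energies from B3LYP-D3(BJ)/def2-SVP; the geometries are those optimised in the gas phase, and a solvent model enters by single-point energies on them; the zero of every barrier is the separated molecules. The barrier of this step is 3.4 kcal/mol in the gas phase, 4.7 kcal/mol in a conductor-like polarizable continuum model of toluene: the change of medium shifts the barrier by +1.3 kcal/mol. In the class as counted, 570 steps, a median shift of +1.4 kcal/mol is found, and a span of +0.9 kcal/mol to +2.3 kcal/mol for eight of ten; this step belongs to those counted and lies within that span. As for a further step of this class, the estimate of the barrier in the conductor-like model of toluene is the value in the gas phase plus 1.4 kcal/mol, in most cases within 0.9 kcal/mol, the farthest that the span runs from its median; the margin speaks of the shift alone and leaves open whether the continuum model is right; the margin of this class is larger than half of its median shift (0.9 kcal/mol against 1.4 kcal/mol): in eight of ten counted steps the barrier shifts the same way, by +0.9 kcal/mol at one end and +2.3 kcal/mol at the other. This step's barrier by the rule is 3.4 kcal/mol plus 1.4 kcal/mol, which is 4.8 kcal/mol, and the calculation in the conductor-like model of toluene has 4.7 kcal/mol, so that 0.1 kcal/mol lies between the two, inside the margin; the barrier in the gas phase, left as it is, lies 1.3 kcal/mol from the value computed in the conductor-like model of toluene.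

How often such an estimate holds was counted on some computed cases of the class; for further cases it may hold less often.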